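`C[C:8](=[O:1])[N:2](c1ccncc1)[Si:5](C)(C)C>>C/[C:8]([O:1][Si:5](C)(C)C)=[N:2]\c1ccncc1`

`C[C:8](=[O:1])[N:2](C(F)(F)F)[Si:5](C)(C)C>>C/[C:8]([O:1][Si:5](C)(C)C)=[N:2]\C(F)(F)F`

Read from left to right, both reactions drawn here are of one class: each is a 1,3-shift of a silyl group from nitrogen to oxygen.

In the 4-pyridyl member and the trifluoromethyl member alike, the reactant is an acetamide whose nitrogen, N2, carries a trimethylsilyl group through Si5. The carbonyl carbon C8 bears a methyl group and the oxygen O1, and the reacting atoms form the chain Si5, N2, C8, O1. In each reaction the Si5-O1 bond forms and the Si5-N2 bond breaks, so the trimethylsilyl group passes from N2 to O1. In the same step the N2-C8 bond rises to a double bond and the C8-O1 bond drops to a single bond. The methyl groups on Si5 and on C8 keep their bonds as drawn. One group is changed, and it stands directly on N2, a reacting atom. In the 4-pyridyl member, N2 bears a six-membered pyridine ring, joined through the ring carbon opposite the ring nitrogen; that ring nitrogen lies further off from the reacting atoms. In the trifluoromethyl member, N2 bears a single carbon with three fluorine atoms. Each product is a silyl imidate: C8 carries the methyl group, O1 with the trimethylsilyl group on it, and a double bond to N2, which still bears the group of its member.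

The two barriers have the same kind of zero: the reactant at its lowest located minimum; the energies in both media rest on the geometries optimised in the gas phase; no lower barrier is named where the two lie within 1.0 kcal/mol; every barrier below is an electronic energy at B3LYP-D3(BJ)/def2-SVP.

The 4-pyridyl member's barrier stands at 16.7 kcal/mol and the trifluoromethyl member's at 15.3 kcal/mol in the gas phase: the two lie 1.4 kcal/mol apart, and the trifluoromethyl member has the lower barrier.

In a conductor-like polarizable continuum model of acetonitrile the calculation gives 17.4 kcal/mol for the 4-pyridyl member and 15.6 kcal/mol for the trifluoromethyl member: the two lie 1.8 kcal/mol apart, and the trifluoromethyl member has the lower barrier.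

The 4-pyridyl member's barrier moves by +0.7 kcal/mol from the gas phase to the conductor-like model of acetonitrile, the trifluoromethyl member's by +0.3 kcal/mol; the trifluoromethyl member's barrier less the 4-pyridyl member's makes a gap of -1.4 kcal/mol before the change and of -1.8 kcal/mol after, a move of 0.4 kcal/mol.

With 244 pairs of 171 reactions of this class counted, the same change of medium moves a barrier by 0.8 kcal/mol in the median and a pair's gap by 0.2 kcal/mol, sizes without sign; eight of ten gaps move by 0.5 kcal/mol or less; among the 162 pairs with a called gap in the gas phase the order is the same in the conductor-like model of acetonitrile for 152, the other way round for none and too close to call for 10; this pair is among those counted.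

As for a further pair of this class, the estimate of the gap in the conductor-like model of acetonitrile is the gap in the gas phase, to within 0.5 kcal/mol in eight cases of ten; a barrier by itself moves by 0.8 kcal/mol in the median, at least twice as far as a gap (0.2 kcal/mol); the 0.5 kcal/mol comes from the spread of the gaps' moves and says nothing of the error of the continuum model.

This pair's gap moves by 0.4 kcal/mol, within the allowance of 0.5 kcal/mol; and the order stands: the lower barrier is the trifluoromethyl member's in the gas phase and in the conductor-like model of acetonitrile.

How often such an estimate holds was counted on some computed cases of the class; for further cases it may hold less often.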